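`COc1ccc([C:5]2=[CH:2][C@@H:3](C)[C:8](=[O:4])[CH2:7]2)cc1>>COc1ccc([C:5](/[CH:2]=[CH:3]\C)=[CH2:7])cc1.[C-:8]#[O+:4]`

`C[C@@H:3]1[CH:2]=[C:5](C(F)(F)F)[CH2:7][C:8]1=[O:4]>>C/[CH:3]=[CH:2]\[C:5](C(F)(F)F)=[CH2:7].[C-:8]#[O+:4]`

As drawn, from left to right, either reaction is a cheletropic loss of carbon monoxide from a cyclic ketone to a diene.

One group is swapped between the two structures, and everything else is drawn alike: the 4-methoxyphenyl member carries a 4-methoxyphenyl group on C5, the trifluoromethyl member a trifluoromethyl group on that same atom. Each starting molecule is a five-membered cyclic ketone with one carbon-carbon double bond in the ring and a methyl group on its stereocentre. Going round the ring, the ketone carbon C8, double-bonded to O4, is joined to C3 and to C7. C3 bears the methyl group and is joined to C2. C7 is a methylene carbon joined to C5, and C2 and C5 share the ring double bond.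

The bonds that break are the same in both members: C3-C8 and C7-C8. In the same step, C2-C5 drops to a single bond, while C3-C2 and C5-C7 each rise to a double bond. The changed group stands on C5, an atom outside both breaking bonds and directly next to C7, which loses its bond to C8. C5 keeps this group from start to end. C8 leaves with O4 as carbon monoxide, drawn with a triple bond between the two atoms. The other product is an open-chain diene, with C7 as its methylene end, the changed group on C5 and the methyl group on C3.

The numbers compared are electronic energies at B3LYP-D3(BJ)/def2-SVP; the two barriers have one kind of zero: the reactant at its lowest located minimum; a gap is called only where it is larger than 1.0 kcal/mol; the energies in both media rest on the geometries optimised in the gas phase. The 4-methoxyphenyl member comes to a barrier of 58.1 kcal/mol in the gas phase, the trifluoromethyl member to one of 56.6 kcal/mol: the trifluoromethyl member has the lower one, by 1.5 kcal/mol. In a conductor-like polarizable continuum model of acetonitrile one finds a barrier of 60.3 kcal/mol for the 4-methoxyphenyl member and of 58.4 kcal/mol for the trifluoromethyl member; the gap is 1.9 kcal/mol, and the lower barrier is the trifluoromethyl member's. Set against the gas phase, the conductor-like model of acetonitrile moves the 4-methoxyphenyl member's barrier by +2.2 kcal/mol and the trifluoromethyl member's by +1.8 kcal/mol; taken as the trifluoromethyl member's barrier less the 4-methoxyphenyl member's, the gap is -1.5 kcal/mol in the gas phase and -1.9 kcal/mol in the conductor-like model of acetonitrile, a move of 0.4 kcal/mol. For the 320 pairs counted in this class, which 264 reactions make up, the sizes of the moves have these medians: 2.0 kcal/mol for a barrier, 0.3 kcal/mol for a gap; for eight of ten gaps the move is 0.6 kcal/mol or less; counted over the 131 pairs whose gap is called in the gas phase: the same order in the conductor-like model of acetonitrile in 116, the other order in none, too close to call in 15; this pair is one of those counted. Where a further pair of the class comes in, carry the gap over from the gas phase to the conductor-like model of acetonitrile unchanged and allow 0.6 kcal/mol, which covers eight cases of ten; a barrier by itself moves by 2.0 kcal/mol in the median, at least twice as far as a gap (0.3 kcal/mol); these numbers leave aside how near the continuum model comes to the truth. With 0.4 kcal/mol, the move of this pair's gap lies within the 0.6 kcal/mol that eight of ten keep; the trifluoromethyl member has the lower barrier in the gas phase and in the conductor-like model of acetonitrile alike: the order holds.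

How often such an estimate holds was counted on some computed cases of the class; for further cases it may hold less often.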